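Two bonds have to be made and one broken in `C[O:3][C:1]Cl.O=[N+]([O-])c1cccc([SiH3:5])c1>>C[O:3][C@H:1](Cl)[SiH2:5]c1cccc([N+](=O)[O-])c1`: C1-Si5 and C1-H5 form, and Si5-H5 breaks. On the left stands the carbene carbon C1, which carries a chlorine and the oxygen O3 of a methoxy group and nothing else. Its partner has Si5 bonded to three hydrogens, H5 among them, and to a benzene ring that bears a nitro group in the meta position. On the right C1 holds four groups: O3, the chlorine, Si5 and the former H5. Si5 keeps its ring and its other two hydrogens, and C1 keeps the chlorine and O3, so the whole change sits on three atoms: C1, Si5 and H5. As drawn, from left to right, this step is an insertion of a singlet carbene into the Si-H bond of a hydrosilane.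

Three things are open from the drawing alone, and each gets its question on the way. Two conventions come in here, for the numbers along the path. For the energies, unless the sentence names something else, read every energy as electronic energy at B3LYP-D3(BJ)/def2-SVP in the gas phase and every barrier as measured from the complex of the two partners. For how far a bond has come, by bond order is meant the Wiberg bond order in the IAO basis.

The atom to watch along the path is H5, drawn on Si5 on the left and on C1 on the right. The point at 1% of the stretch of the path in which the bonds change has an electronic energy at B3LYP-D3(BJ)/def2-SVP in the gas phase of 6.7 kcal/mol above the complex of the two partners, with 3.29 Å for C1-Si5 (bond order 0.05), 2.08 Å for C1-H5 (0.06), 1.49 Å for Si5-H5 (0.90).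

Where does the transition state lie? The transition state is reached at 52% of the stretch of the path in which the bonds change. How high is that point on the energy scale? The climb comes out as an 18.3 kcal/mol barrier at B3LYP-D3(BJ)/def2-SVP in the gas phase, in electronic energy, above the complex of the two partners. Beside it stands a 29.0 kcal/mol barrier at ωB97M-V/def2-TZVP//B3LYP-D3(BJ)/def2-SVP in the gas phase, in electronic energy, above the complex of the two partners. What sort of transition state is this, an early one or a late one? Early or late is judged here by the bond orders: on average the three forming and breaking bonds have come 69% of their way at the transition state (early under 40%, late over 60%), which makes it late; the place on the way, in per cent of the stretch, is a second measure. The path has a single stage.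

Turn now to H5 again, with its two bonds C1-H5 and Si5-H5, and to C1-Si5. The point at 75% of the stretch of the path in which the bonds change has an electronic energy at B3LYP-D3(BJ)/def2-SVP in the gas phase of 7.5 kcal/mol above the complex of the two partners, with 2.85 Å for C1-Si5 (bond order 0.63), 1.09 Å for C1-H5 (0.92), 2.68 Å for Si5-H5 (0.00). The path goes on beyond the point at 75% of that stretch: the energy there is still 59.5 kcal/mol above the minimum at the product end of the path. The whole step comes out with a -52.0 kcal/mol reaction energy at B3LYP-D3(BJ)/def2-SVP in the gas phase, in electronic energy, between the minima at the two ends of the path.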